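Student: How high is the barrier in this step, and how far along are the new bonds at its top?

Tutor: On seeing `C/[N:3]=[N+:5](\C)[N-:1]C.FC(F)(F)[C:4]#[C:8]C(F)(F)F>>C[N:3]1[N:5](C)[N:1](C)[C:8](C(F)(F)F)=[C:4]1C(F)(F)F`, the forecaster reasoned that the two new bonds should grow in unison. The step drawn here, read from left to right, is a 1,3-dipolar cycloaddition of an azimine to an alkyne. Partner A is `C/[N:3]=[N+:5](\C)[N-:1]C`, which bears N1, N3 and N5, and partner B is `FC(F)(F)[C:4]#[C:8]C(F)(F)F`, which bears C4 and C8.

Let us read the drawing together before going on. In partner A the chain of atoms is N3, N5, N1, with a methyl group on each nitrogen. N5 carries the positive formal charge and N1 the negative one, and N3 is double-bonded to N5. In partner B, C4 and C8 share a triple bond, and each of them carries a trifluoromethyl group. N3-C4 and N1-C8 are the two new bonds. N3-N5 drops to a single bond, and C4-C8 drops to a double bond. The product as drawn holds a ring of five atoms.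

Now back to the forecaster, who had only this drawing to reason from. It reasoned that the matching ends of partner A and the matching carbons of partner B should give neither new bond any reason to lead. With the two bonds growing in unison, the forecaster expected the two nitrogen-carbon distances to be equal and still long at the transition state.

For the barrier, the forecaster thought that the trifluoromethyl groups should pull down the empty orbitals of partner B. It reasoned that partner A should have a high-lying filled orbital, given its negative nitrogen and its three methyl groups. The forecaster judged that donation from partner A into partner B should be a favourable pairing for the reaction. Costs were expected too. Partner B would have to bend its trifluoromethyl groups out of line, and the nitrogen ends would have to pyramidalize. The forecaster concluded that the barrier should reflect both the pairing and these costs.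

For the position of the transition state, the forecaster reasoned that two new sigma bonds bought with two pi bonds should make the step exothermic. It concluded that the transition state should come early on the path.

Now let us leave the forecast and open the calculation. We will go through it in the order a chemist asks: where the atoms are, how the bonding stands, what the frontier orbitals look like, and what the whole thing costs.

Start with the atoms. The optimised transition state has N3-C4 measuring 2.22 Å at the transition state. The forecast of 2.22 Å for N3-C4 came out exactly right, which counts as a hit. At the other new bond the structure shows N1-C8 measuring 2.22 Å. The forecast of 2.22 Å for N1-C8 came out exactly right, which counts as a hit. The finished ring holds N3-C4 measuring 1.41 Å at the product end of the path and N1-C8 measuring 1.41 Å.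

Next, look at the bonding itself. Charges are IAO charges and bond orders are Wiberg bond orders in the IAO basis, at B3LYP-D3(BJ)/def2-SVP. The two new bonds carry an N3-C4 bond order of 0.27 at the transition state and an N1-C8 bond order of 0.27. The chain of partner A shows an N3-N5 bond order of 1.36 and an N5-N1 bond order of 1.35. The triple bond of partner B stands at a C4-C8 bond order of 2.45. On average the two forming bonds stand at 23% of their change in bond order. Turning to where the transition state stands on the path, the blind forecast that the transition state would be early holds: the transition state is early.

Let us now see what each partner brings in its frontier orbitals. The calculation places the HOMO of partner A at -5.3 eV at B3LYP-D3(BJ)/def2-SVP and the LUMO of partner A at -0.7 eV at B3LYP-D3(BJ)/def2-SVP. Beside these stand the HOMO of partner B at -9.6 eV at B3LYP-D3(BJ)/def2-SVP and the LUMO of partner B at -1.3 eV at B3LYP-D3(BJ)/def2-SVP. The gap from the HOMO of partner A to the LUMO of partner B at B3LYP-D3(BJ)/def2-SVP, 4.0 eV, is smaller than the gap from the HOMO of partner B to the LUMO of partner A at B3LYP-D3(BJ)/def2-SVP, 8.9 eV. Now the charge on each partner: partner A has given up 0.20 e of charge at the transition state, and partner B has taken up 0.20 e of charge at the transition state.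

That brings us to the energy, which is where your question began. The level is ωB97M-V/def2-TZVP//B3LYP-D3(BJ)/def2-SVP in the gas phase and the energies are given in electronic energy, unless something else is named; a barrier is counted from the complex of the two partners. The step as a whole carries a reaction energy in electronic energy between the minima at the two ends of the path at ωB97M-V/def2-TZVP//B3LYP-D3(BJ)/def2-SVP in the gas phase that comes to -56.7 kcal/mol.

Now take the cost of reshaping the two partners. The electronic distortion energy of partner A at B3LYP-D3(BJ)/def2-SVP in the gas phase, 19.2 kcal/mol, is larger than that of partner B, 12.6 kcal/mol. Against this stands an electronic interaction energy of -24.3 kcal/mol between the two distorted partners at the transition state at B3LYP-D3(BJ)/def2-SVP in the gas phase. The 19.2 kcal/mol of electronic energy to distort partner A, the 12.6 kcal/mol of electronic energy to distort partner B and the electronic interaction energy of -24.3 kcal/mol between them add up to the barrier of 7.5 kcal/mol in electronic energy above the separated molecules at B3LYP-D3(BJ)/def2-SVP in the gas phase.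

Your question has its answer in a 5.7 kcal/mol barrier in electronic energy above the complex of the two partners at ωB97M-V/def2-TZVP//B3LYP-D3(BJ)/def2-SVP in the gas phase. The blind forecast of 14.0 kcal/mol for the barrier in electronic energy above the complex of the two partners at ωB97M-V/def2-TZVP//B3LYP-D3(BJ)/def2-SVP in the gas phase came out 8.3 kcal/mol too high.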